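`CC[C:4](=[O:1])/[CH:8]=[C:5](/C)[O:3][C:2](=O)C1CC1>>CC/[C:4]([O:1][C:2](=O)C1CC1)=[CH:8]/[C:5](C)=[O:3]`

`CC[C:4](=[O:1])/[CH:8]=[C:5](/C)[O:3][C:2](=O)c1ccccn1>>CC/[C:4]([O:1][C:2](=O)c1ccccn1)=[CH:8]/[C:5](C)=[O:3]`

Each of the two reactions drawn here, read from left to right, is a 1,5-shift of an acyl group between the two oxygens of an enol ester of a 1,3-dicarbonyl compound.

What stays the same in both reactions is the chain of five atoms O1, C4, C8, C5 and O3, with the acyl carbon C2 bonded to its end. In each reactant, C4 carries an ethyl group and a double bond to O1, and a single bond joins it to C8, a carbon bearing one hydrogen. C8 has a double bond to C5, which carries a methyl group and O3. O3 is the ester oxygen, bonded to C2, and C2 has its own double bond to a carbonyl oxygen that plays no part in the shift. In the cyclopropyl member and the 2-pyridyl member alike, O1-C2 forms and O3-C2 breaks. C4-C8 rises to a double bond and C5-O3 rises to a double bond, while O1-C4 drops to a single bond and C8-C5 drops to a single bond.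

The one group that differs sits on C2, an atom that gains one bond and loses another: the changed group stands directly on a reacting atom. In the cyclopropyl member it is a cyclopropyl ring, and in the 2-pyridyl member it is a pyridine ring attached through the carbon next to its nitrogen. Each product is again an enol ester: O1 bears the acyl group, C4 keeps the ethyl group and is doubly bonded to C8, and C5 with O3 forms the carbonyl of a methyl ketone.

For either member a barrier is the height above the reactant at its lowest located minimum; no lower barrier is named where the two lie within 1.0 kcal/mol; the kind of energy and the medium stay the same throughout: electronic energy, in the gas phase; the geometries come from B3LYP-D3(BJ)/def2-SVP for both levels.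

The cyclopropyl member's barrier stands at 14.3 kcal/mol and the 2-pyridyl member's at 13.9 kcal/mol at B3LYP-D3(BJ)/def2-SVP; with 0.4 kcal/mol between the two, the barriers are too close to call.

For the cyclopropyl member the barrier at ωB97M-V/def2-TZVP is 15.5 kcal/mol, for the 2-pyridyl member it is 14.0 kcal/mol; the 2-pyridyl member's is the lower by 1.5 kcal/mol.

From B3LYP-D3(BJ)/def2-SVP to ωB97M-V/def2-TZVP the cyclopropyl member's barrier moves by +1.2 kcal/mol and the 2-pyridyl member's by +0.1 kcal/mol; the gap, the 2-pyridyl member's barrier less the cyclopropyl member's, goes from -0.4 kcal/mol to -1.5 kcal/mol: a move of 1.1 kcal/mol.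

Across 311 counted pairs of 235 reactions in this class, a single barrier moves by a median of 1.9 kcal/mol, the gap of a pair by a median of 0.4 kcal/mol, signs left aside; eight of ten gaps keep within 0.8 kcal/mol; 175 of the pairs have a gap that is called at B3LYP-D3(BJ)/def2-SVP: at ωB97M-V/def2-TZVP the order is kept in 146 of these, turned round in none and too close to call in 29; this pair is one of those counted.

Turning to a further pair of the class, what the gap is at B3LYP-D3(BJ)/def2-SVP serves as the estimate at ωB97M-V/def2-TZVP, and 0.8 kcal/mol is what eight of ten keep within; a barrier by itself moves by 1.9 kcal/mol in the median, at least twice as far as a gap (0.4 kcal/mol); the 0.8 kcal/mol comes from the spread of the gaps' moves and holds nothing of the error of either level.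

Worked on this pair: a move of 1.1 kcal/mol, beyond the 0.8 kcal/mol that eight of ten keep; at B3LYP-D3(BJ)/def2-SVP the two are too close to call; at ωB97M-V/def2-TZVP the 2-pyridyl member has the lower barrier.

How often such an estimate holds was counted on some computed cases of the class; for further cases it may hold less often.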